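The bonds to be made and broken stand in the labels of `C[C:7]1(C)[S:1][CH:8]=[CH:9][CH:6]=[C:5]1CC#N>>C[C:7](C)=[C:5](CC#N)/[CH:6]=[CH:9]\[CH:8]=[S:1]`. S1-C7 breaks, and the drawing shows no new link between two atoms that were apart. The rest is a change of bond type along the chain of atoms. S1-C8 rises to a double bond. C7-C5 rises to a double bond, and C6-C9 rises to a double bond. C5-C6 drops to a single bond, and C9-C8 drops to a single bond.

The drawn ring holds six atoms: S1, C8, C9, C6, C5 and C7. C7 carries two methyl groups, C5 carries the cyanomethyl group, and both stay in place on the open chain. The step drawn here, read from left to right, is a six-electron ring opening of a 2H-thiopyran, in which the bond from sulfur to the saturated ring carbon breaks, to an open-chain thiocarbonyl compound with a cis middle double bond.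

Where do the energies come from? The saddle point and the minima on both sides were optimised at B3LYP-D3(BJ)/def2-SVP. Every other level named below is a single point on those geometries.

How high is the saddle point at the geometry's own level, and what separates the two ends of the step? Here the level is B3LYP-D3(BJ)/def2-SVP in the gas phase, energies are told in electronic energy and a barrier is measured from the reactant at its lowest located minimum, save where something else is named. Breaking open the ring in the calculation means a barrier of 24.6 kcal/mol at B3LYP-D3(BJ)/def2-SVP in the gas phase, in electronic energy, above the reactant at its lowest located minimum. Between the two ends lies an 18.3 kcal/mol reaction energy at B3LYP-D3(BJ)/def2-SVP in the gas phase, in electronic energy, between the reactant and the product, each at its lowest located minimum.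

What does M06-2X/6-31G(d) say of the same structures? The saddle point stands at a barrier of 30.7 kcal/mol at M06-2X/6-31G(d)//B3LYP-D3(BJ)/def2-SVP in the gas phase, in electronic energy, above the reactant at its lowest located minimum. The two ends are separated by a 20.1 kcal/mol reaction energy at M06-2X/6-31G(d)//B3LYP-D3(BJ)/def2-SVP in the gas phase, in electronic energy, between the reactant and the product, each at its lowest located minimum. From B3LYP-D3(BJ)/def2-SVP to M06-2X/6-31G(d)//B3LYP-D3(BJ)/def2-SVP the barrier, counted from the reactant at its lowest located minimum, rises by 6.1 kcal/mol; both barriers are in electronic energy in the gas phase.

What happens to these numbers at M06-2X/def2-TZVP, where only the basis set is new? This single point yields a barrier of 31.4 kcal/mol at M06-2X/def2-TZVP//B3LYP-D3(BJ)/def2-SVP in the gas phase, in electronic energy, above the reactant at its lowest located minimum. For the ends of the step it yields a 20.6 kcal/mol reaction energy at M06-2X/def2-TZVP//B3LYP-D3(BJ)/def2-SVP in the gas phase, in electronic energy, between the reactant and the product, each at its lowest located minimum. From B3LYP-D3(BJ)/def2-SVP to M06-2X/def2-TZVP//B3LYP-D3(BJ)/def2-SVP the barrier, counted from the reactant at its lowest located minimum, rises by 6.8 kcal/mol; both barriers are in electronic energy in the gas phase.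

One question remains: what of ωB97X-D/def2-TZVP, with that basis set and another functional? The ring opening here comes out with a barrier of 31.1 kcal/mol at ωB97X-D/def2-TZVP//B3LYP-D3(BJ)/def2-SVP in the gas phase, in electronic energy, above the reactant at its lowest located minimum. The open chain and the ring stand apart by a 19.8 kcal/mol reaction energy at ωB97X-D/def2-TZVP//B3LYP-D3(BJ)/def2-SVP in the gas phase, in electronic energy, between the reactant and the product, each at its lowest located minimum. From B3LYP-D3(BJ)/def2-SVP to ωB97X-D/def2-TZVP//B3LYP-D3(BJ)/def2-SVP the barrier, counted from the reactant at its lowest located minimum, rises by 6.5 kcal/mol; both barriers are in electronic energy in the gas phase.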